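`O=[N+]([O-])c1ccc([C:3]#[N+:1][CH2-:6])cc1.FC(F)(F)[C:7]#[CH:8]`

Notes for later, one step only. The ring of atoms in which the bonds change: at the saddle point the reacting atoms form a ring of five atoms, with C3, N1 and C6 from one partner and C7 and C8 from the other. The whole step as drawn: `O=[N+]([O-])c1ccc([C:3]#[N+:1][CH2-:6])cc1.FC(F)(F)[C:7]#[CH:8]>>O=[N+]([O-])c1ccc([C:3]2=[N:1][CH2:6][C:7](C(F)(F)F)=[CH:8]2)cc1`.

As drawn, from left to right, this step is a 1,3-dipolar cycloaddition of a nitrile ylide to an alkyne.

Now the partners, one at a time. One partner is `O=[N+]([O-])c1ccc([C:3]#[N+:1][CH2-:6])cc1`, and its reacting atoms form a chain: C3 is triple-bonded to N1, and N1 is singly bonded to C6. The formal charges as drawn are plus on N1 and minus on C6. C6 is a methylene end, carrying two hydrogens and joined to N1. C3 carries a benzene ring, and that ring has a nitro group para to C3. The other partner is `FC(F)(F)[C:7]#[CH:8]`, with C7 triple-bonded to C8. C8 is the terminal carbon and bears one hydrogen. C7 bears the trifluoromethyl group.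

Next, the bonds. Two bonds form, one at each end of the chain. C3-C8 is a new bond, joining the carbon with the benzene ring to the alkyne carbon with the hydrogen. C6-C7 is the other new bond, joining the methylene end to the alkyne carbon with the trifluoromethyl group. C3-N1 drops to a double bond. C8-C7 drops to a double bond. C6-N1 is a single line in both drawings. Nothing is drawn as breaking.

The product is `O=[N+]([O-])c1ccc([C:3]2=[N:1][CH2:6][C:7](C(F)(F)F)=[CH:8]2)cc1`. Its ring runs C3, N1, C6, C7, C8 and back to C3. The formal charges on N1 and C6 are gone from the drawing, while the nitro group keeps its own. C3 still bears the benzene ring, C6 is a methylene group between N1 and C7, C7 still bears the trifluoromethyl group, and C8 keeps its hydrogen. The two substituents therefore stand on C3 and C7, with C8 between them.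

Energies are electronic, at B3LYP-D3(BJ)/def2-SVP in the gas phase, counted from the complex of the two partners; how far a bond has come means the share made of its change in Wiberg bond order between the path's two ends.

This step's barrier is 4.7 kcal/mol and its reaction energy -95.6 kcal/mol.

The saddle point in numbers: C3-C8 2.46 Å (bond order 0.19) and C6-C7 2.56 Å (bond order 0.16).

At the saddle point the two forming bonds have come 16% of their way on the mean; its class, 46 steps computed alike, has a median of 16%, with eight of ten from 14% to 20%: this step lies inside that span.

Up to a reaction energy of -91.5 kcal/mol, their median, these steps make up the more downhill half, with saddle points at a median of 16%; the other half at 17%: in this class the two halves do not part clearly; this step is of the more downhill half.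

Over 87 classes computed alike the classes' saddle points lie at a median of 27% in the most downhill third of the classes, by their median reaction energies (-107.9 kcal/mol to -31.5 kcal/mol), of 39% in the middle third and of 51% in the third at the uphill end (-9.5 kcal/mol to +39.7 kcal/mol); this step's class, at -91.5 kcal/mol, stands in the first third; for related steps textbooks know this direction, the more downhill the earlier the saddle point, as the Hammond postulate.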